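What does the step `C=CC[N:2]=[N+:6]=[N-:8].C[C:5]#[C:3]c1ncco1>>C=CC[n:2]1[n:6][n:8][c:3](-c2ncco2)[c:5]1C` do to its reacting atoms, and how high is its barrier? In `C=CC[N:2]=[N+:6]=[N-:8]` an allyl group sits on N2, at one end of the chain N2, N6, N8, with a formal positive charge on the central N6 and a formal negative charge on the terminal N8. In `C[C:5]#[C:3]c1ncco1` a methyl group sits on C5, and C3 carries an oxazole ring, attached through the ring carbon that lies between its oxygen and its nitrogen. The step drawn here, read from left to right, is a 1,3-dipolar cycloaddition of an azide to an alkyne. Two bonds form, N2-C5 and N8-C3, and each end of the azide takes one alkyne carbon. At the saddle point the reacting atoms form a ring of five atoms. C5-C3 is drawn triple in the alkyne, and N2-N6 and N6-N8 are drawn double in the azide; all three are ring bonds in the product. New in `C=CC[n:2]1[n:6][n:8][c:3](-c2ncco2)[c:5]1C` is a five-membered triazole ring, in which N2 bears the allyl group, C5 the methyl group and C3 the oxazole ring. On geometries from B3LYP-D3(BJ)/def2-SVP throughout: electronic energies in the gas phase, with barriers from the complex of the two partners. From M06-2X/def2-TZVP to ωB97M-V/def2-TZVP this step's barrier goes from 25.6 kcal/mol to 23.5 kcal/mol: by -2.1 kcal/mol. That move has a median of -2.3 kcal/mol in its class (34 steps computed alike) and runs from -2.7 kcal/mol to -1.9 kcal/mol in eight of ten: this step lies inside that span. The barrier at ωB97M-V/def2-TZVP of a next step computed alike is estimated by its barrier at M06-2X/def2-TZVP with the class's median added, give or take 0.4 kcal/mol: the sum lay that near in eight of ten or more of the steps counted. If nothing is added, this step's barrier at M06-2X/def2-TZVP is 2.1 kcal/mol off the one at ωB97M-V/def2-TZVP; adding the median gives 23.3 kcal/mol and leaves 0.2 kcal/mol: within the allowance. The 34 steps counted include this step.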